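Start with what hangs on the atoms that take part, as drawn: `O=[N+]([O-])c1ccc([C:1]2=[CH:8][CH:6]=[CH:7][CH2:2][S:4]2)cc1>>O=[N+]([O-])c1ccc([C:1](/[CH:8]=[CH:6]\[CH:7]=[CH2:2])=[S:4])cc1`. C1 carries a benzene ring, and that ring has a nitro group para to C1. C1 is also the ring carbon bonded to S4 and to C8. On the other side of the sulfur stands C2, a methylene carbon with two hydrogens and no other group. C8, C6 and C7 each carry one hydrogen. The step drawn here, read from left to right, is a six-electron ring opening of a 2H-thiopyran, in which the bond from sulfur to the saturated ring carbon breaks, to an open-chain thiocarbonyl compound with a cis middle double bond. The reactant has six ring atoms: S4, C1, C8, C6, C7 and C2. Its sulfur has two single bonds, one to C1 and one to C2. Its two double bonds, C8-C1 and C7-C6, are linked by the single bond C6-C8. S4-C2 breaks, and the ring is lost with it. S4-C1 rises to a double bond. C8-C1 drops to a single bond, C6-C8 rises to a double bond, C7-C6 drops to a single bond, and C2-C7 rises to a double bond. New in the product are the thiocarbonyl group at C1, where S4 now has C1 as its one neighbour, and a terminal methylene end at C2, joined to C7 by its double bond. C1 now bears S4, the nitro-substituted benzene ring and the open chain through C8. Barriers from the reactant at its lowest located minimum, in electronic energy, in the gas phase, on geometries optimised at B3LYP-D3(BJ)/def2-SVP. 25.9 kcal/mol at B3LYP-D3(BJ)/def2-SVP, 33.0 kcal/mol at ωB97M-V/def2-TZVP: this step's barrier moves by +7.1 kcal/mol between the two. That move has a median of +8.0 kcal/mol in its class (290 steps computed alike) and runs from +7.2 kcal/mol to +8.5 kcal/mol in eight of ten: this step lies under the lower end of that span. What carries over to a next step computed alike is the barrier at B3LYP-D3(BJ)/def2-SVP plus the class's median, with an allowance of 0.8 kcal/mol, as an estimate of the barrier at ωB97M-V/def2-TZVP: the sum lay that near in eight of ten or more of the steps counted. The bare distance between this step's two barriers is 7.1 kcal/mol; the sum comes to 33.9 kcal/mol with the median, 0.9 kcal/mol away: outside the allowance. This step is itself among the 290 steps counted.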